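The reactant side as drawn is `c1ccc([C@H:8]([O:3][CH:9]=[CH2:7])[CH:5]=[CH2:1])nc1`: a pyridine ring carrying a carbon that holds a vinyl group and a vinyl ether oxygen. The product side is `c1ccc(/[CH:8]=[CH:5]/[CH2:1][CH2:7][CH:9]=[O:3])nc1`, an aldehyde whose chain ends in an alkene attached to the pyridine ring. Between the two drawings C7-C1 forms and O3-C8 breaks, and the reacting atoms make a six-membered ring, a boat, at the transition state.

In the order reactant end of the path, transition state, product end, the bonds that change have these Wiberg orders (IAO basis, at B3LYP-D3(BJ)/def2-SVP): C7-C1 0.00, 0.21, 1.00; O3-C8 0.91, 0.35, 0.00; C9-O3 1.08, 1.40, 1.93; C8-C5 1.00, 1.32, 1.84; C7-C9 1.86, 1.56, 1.00; C5-C1 1.97, 1.63, 1.04.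

O3-C8 is the bond from the ether oxygen to the carbon next to the pyridine ring, and C7-C1 joins the two terminal methylene carbons of the vinyl groups. The calculation finds that among the bonds that form or break the one furthest along at the transition state is O3-C8, which breaks, at 62% of its change in bond order; the one least far along is C7-C1, which forms, at 21%. The synchronicity at the transition state is 0.50: it is counted only over the bonds that form or break (C7-C1 and O3-C8), not over those that only change their order, and 1 would mean that all of them have gone through the same share of their change in bond order.

In e, and once more in the order reactant end of the path, transition state, product end, the labelled atoms bear these IAO charges, at B3LYP-D3(BJ)/def2-SVP: C7 -0.40, -0.33, -0.29; C9 0.07, 0.14, 0.27; O3 -0.32, -0.45, -0.37; C8 0.09, 0.00, -0.17; C5 -0.13, -0.14, -0.11; C1 -0.28, -0.22, -0.23.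

O3 is the ether oxygen of the starting material, sitting between the pyridyl-bearing carbon and the vinyl carbon C9, and it is the aldehyde oxygen of the product. In the computed charges, among the labelled atoms O3 has become more negative by 0.13 e on the way to the transition state, more than any other. By the transition state about half of the shift in charge on the labelled atoms has taken place. Added up over the changing bonds that end at one atom, the Wiberg orders at the reactant end of the path, at the transition state and at the product end come to: O3 (O3-C8 and C9-O3): 1.99, 1.75, 1.93, lowest at the transition state.

For the passage of the allyl vinyl ether unit through the boat-shaped ring, the optimised structures yield a barrier of 35.9 kcal/mol in electronic energy above the reactant at its lowest located minimum at ωB97M-V/def2-TZVP//B3LYP-D3(BJ)/def2-SVP in the gas phase.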